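In the reaction `O=[C:3]1[CH:9]=[CH:7][C@@:8]1(F)c1ccco1>>O=[C:3]=[CH:9]/[CH:7]=[C:8](\F)c1ccco1`, fluorine and a furan ring share C8, the ring carbon directly beside the carbonyl carbon C3. As drawn, from left to right, this step is an electrocyclic ring opening of a cyclobutenone to a vinylketene. The four-membered ring of the reactant consists of C3, C9, C7 and C8. C3 carries the carbonyl oxygen and is bonded within the ring to C9 and C8. C9 and C7 each bear one hydrogen and are joined by the double bond of the ring. C8 is the saturated ring atom: its four bonds go to C3, C7, fluorine and the furan ring, which it meets at the furan carbon next to the furan oxygen. As drawn, C8 is a stereocentre. The bond that breaks therefore joins the carbonyl carbon to the carbon that bears both substituents, and neither fluorine nor the furan ring stands on C3, C9 or C7. One bond breaks in this step, C3-C8, and the four-membered ring opens. Three bonds of the remaining chain change their order: C3-C9 rises to a double bond, C7-C8 rises to a double bond, and C9-C7 drops to a single bond. No new sigma bond forms between atoms that were apart. In the open chain `O=[C:3]=[CH:9]/[CH:7]=[C:8](\F)c1ccco1`, C3 bears just two neighbours, oxygen and C9, with a double bond to each, and C8 keeps fluorine and the furan ring on its new double bond. As drawn, fluorine stands cis to C9 across C7-C8, and the furan ring stands trans to C9. C8 is no longer a stereocentre. Electronic energies in the gas phase, barriers from the minimum at the reactant end of the path; both levels on geometries from B3LYP-D3(BJ)/def2-SVP. This step's barrier is 26.5 kcal/mol at B3LYP-D3(BJ)/def2-SVP and 25.7 kcal/mol at B3LYP-D3(BJ)/def2-TZVP: it moves by -0.8 kcal/mol. In its class, 95 steps computed alike, the same change comes to -1.4 kcal/mol in the median and to between -1.9 kcal/mol and -1.1 kcal/mol in eight of ten: this step lies over the upper end of that span. For a next step of this class computed alike: add the class's median to the barrier at B3LYP-D3(BJ)/def2-SVP and allow for 0.5 kcal/mol: in eight of ten or more of these steps the sum lay that near the barrier at B3LYP-D3(BJ)/def2-TZVP. On this step itself 26.5 kcal/mol with the median added gives 25.1 kcal/mol, 0.6 kcal/mol from the 25.7 kcal/mol at B3LYP-D3(BJ)/def2-TZVP: outside that allowance; with nothing added the two barriers lie 0.8 kcal/mol apart; this step is itself among the 95 steps counted.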